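Let us put the reaction on the board, `c1ccc(-[c:8]2[cH:6][cH:2]o[cH:9]2)cc1.FC(F)C[CH:3]=[O:1]>>FC(F)C[C@H:3]1[C@H:9]2O[C@H:2]([CH:6]=[C:8]2c2ccccc2)[O:1]1`, and start with what sits around the reacting atoms. On the left we have a five-membered ring with one oxygen in it and a phenyl group on one of its carbons. That carbon is C8, and its neighbour C9 stands between it and the ring oxygen. Across the oxygen from C9 sits C2, which carries a hydrogen and has C6 as its other neighbour. The partner is an aldehyde. Its carbon C3 carries a hydrogen and a methylene group, that methylene bears a difluoromethyl group, and O1 is doubly bonded to C3. The phenyl group thus stands right beside the reacting carbon C9, and the carbon with the two fluorines stands two bonds from the reacting carbon C3.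

Going across the arrow, two bonds form: C9-C3 and C2-O1. C3-O1 drops to a single bond, C9-C8 and C6-C2 drop to single bonds as well, and C8-C6 rises to a double bond. The step drawn here, read from left to right, is a hetero-Diels-Alder reaction of a diene with a heterodienophile.

We locate the saddle point and the minima on both sides at B3LYP-D3(BJ)/def2-SVP, and at that saddle point, on this exo path, the reacting atoms form a ring of six atoms. Every other level is a single point on those geometries. What does each of these levels do to the barrier? Where does each barrier then stand? And what becomes of the reaction energy from one level to the next?

We fix our terms for all that comes: the level is B3LYP-D3(BJ)/def2-SVP in the gas phase, the energies are given in electronic energy and a barrier is counted from the separated molecules, unless something else is named.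

We begin with the shifts, and with a level on the same basis set: With B3LYP-D3(BJ)/def2-SVP as the reference, B3LYP/def2-SVP//B3LYP-D3(BJ)/def2-SVP gives a barrier, counted from the separated molecules, that is 7.0 kcal/mol higher, in electronic energy in the gas phase. Next we change the functional and keep the basis set: with B3LYP-D3(BJ)/def2-SVP as the reference, ωB97X-D/def2-SVP//B3LYP-D3(BJ)/def2-SVP gives a barrier, counted from the separated molecules, that is 1.9 kcal/mol higher, in electronic energy in the gas phase. Now we keep that functional and change the basis set: with B3LYP-D3(BJ)/def2-SVP as the reference, ωB97X-D/def2-TZVP//B3LYP-D3(BJ)/def2-SVP gives a barrier, counted from the separated molecules, that is 4.1 kcal/mol higher, in electronic energy in the gas phase. On that basis set we change the functional again: with B3LYP-D3(BJ)/def2-SVP as the reference, ωB97M-V/def2-TZVP//B3LYP-D3(BJ)/def2-SVP gives a barrier, counted from the separated molecules, that is 2.1 kcal/mol higher, in electronic energy in the gas phase. One further functional remains on the same basis set: with B3LYP-D3(BJ)/def2-SVP as the reference, PBE0-D3(BJ)/def2-TZVP//B3LYP-D3(BJ)/def2-SVP gives a barrier, counted from the separated molecules, that is 1.6 kcal/mol lower, in electronic energy in the gas phase.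

Now the barriers themselves, in the same order, opening with the reference. The calculation gives an 18.3 kcal/mol barrier above the separated molecules, in electronic energy at B3LYP-D3(BJ)/def2-SVP in the gas phase. The next entry on our list reads as a 25.3 kcal/mol barrier above the separated molecules, in electronic energy at B3LYP/def2-SVP//B3LYP-D3(BJ)/def2-SVP in the gas phase. Then we write down a 20.2 kcal/mol barrier above the separated molecules, in electronic energy at ωB97X-D/def2-SVP//B3LYP-D3(BJ)/def2-SVP in the gas phase. Beside it goes a 22.4 kcal/mol barrier above the separated molecules, in electronic energy at ωB97X-D/def2-TZVP//B3LYP-D3(BJ)/def2-SVP in the gas phase. The board then takes a 20.4 kcal/mol barrier above the separated molecules, in electronic energy at ωB97M-V/def2-TZVP//B3LYP-D3(BJ)/def2-SVP in the gas phase. The column closes with a 16.7 kcal/mol barrier above the separated molecules, in electronic energy at PBE0-D3(BJ)/def2-TZVP//B3LYP-D3(BJ)/def2-SVP in the gas phase.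

Now the two ends of the step, with the levels in that same order. For the reference we have a reaction energy of -0.5 kcal/mol between the separate, relaxed molecules of the two sides, in electronic energy at B3LYP-D3(BJ)/def2-SVP in the gas phase. The second line carries a reaction energy of 6.7 kcal/mol between the separate, relaxed molecules of the two sides, in electronic energy at B3LYP/def2-SVP//B3LYP-D3(BJ)/def2-SVP in the gas phase. Then comes a reaction energy of -4.2 kcal/mol between the separate, relaxed molecules of the two sides, in electronic energy at ωB97X-D/def2-SVP//B3LYP-D3(BJ)/def2-SVP in the gas phase. We add a reaction energy of 0.4 kcal/mol between the separate, relaxed molecules of the two sides, in electronic energy at ωB97X-D/def2-TZVP//B3LYP-D3(BJ)/def2-SVP in the gas phase. The next line holds a reaction energy of -3.1 kcal/mol between the separate, relaxed molecules of the two sides, in electronic energy at ωB97M-V/def2-TZVP//B3LYP-D3(BJ)/def2-SVP in the gas phase. The last line on the board is a reaction energy of -4.2 kcal/mol between the separate, relaxed molecules of the two sides, in electronic energy at PBE0-D3(BJ)/def2-TZVP//B3LYP-D3(BJ)/def2-SVP in the gas phase.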